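`C/[N:6]=[N+:1](\C)[N-:9]c1ccccc1.C[C:2]#[CH:3]>>C[N:6]1[N:1](C)[N:9](c2ccccc2)[CH:3]=[C:2]1C`

`C/[N:6]=[N+:1](\C)[N-:9]c1ccccc1.FC(F)(F)[C:2]#[CH:3]>>C[N:6]1[N:1](C)[N:9](c2ccccc2)[CH:3]=[C:2]1C(F)(F)F`

Taken from left to right as drawn, the one reaction is a 1,3-dipolar cycloaddition of an azimine to an alkyne and so is the other.

One thing differs between the two: the group on C2 of the alkyne is a methyl group in the methyl member and a trifluoromethyl group in the trifluoromethyl member.

Left-hand side, both members: two separate molecules. One is the azimine, a chain N6, N1, N9 with a methyl group on N6, a methyl group on N1 and a phenyl group on N9. N6-N1 is drawn double, N1 carries the formal positive charge and N9 the formal negative charge. The other is the alkyne, with C2-C3 drawn triple and a hydrogen on C3.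

Right-hand side, both members: one neutral molecule, a five-membered ring running N6, N1, N9, C3, C2 and back to N6. The formal charges are gone.

Bonds the right-hand side has and the left-hand side lacks: N6-C2 forms and N9-C3 forms. No pair of atoms loses its connection; what goes is multiple bonding. N6-N1 drops to a single bond. C2-C3 drops to a double bond.

Where the changed group sits: directly on C2, an atom whose bonds change, on both sides of the arrow. On the right-hand side that places it on one end of the new bond N6-C2 and next to C3, the carbon of the new bond N9-C3.

The four reaction energies are electronic energies, computed for the gas phase; which member has the lower, that is the more negative, reaction energy is said only for differences above 1.0 kcal/mol; one definition serves both members: right-hand side less left-hand side, taken between the separate, relaxed molecules of the two sides; structures are not part of the comparison: reactants and products are those optimised at B3LYP-D3(BJ)/def2-SVP for both levels.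

The reaction energies at B3LYP-D3(BJ)/def2-SVP are -65.6 kcal/mol (the methyl member) and -63.7 kcal/mol (the trifluoromethyl member); the methyl member's reaction energy is the lower of the two, by 1.9 kcal/mol.

For the reaction energy at ωB97M-V/def2-TZVP the calculation returns -65.3 kcal/mol for the methyl member and -64.0 kcal/mol for the trifluoromethyl member; the difference comes to 1.3 kcal/mol, and the lower value belongs to the methyl member.

The trifluoromethyl member's reaction energy less the methyl member's equals the energy of an exchange on paper, in which the trifluoromethyl member's reaction runs forwards and the methyl member's backwards.

As the level changes, the methyl member's reaction energy shifts by +0.3 kcal/mol, the trifluoromethyl member's by -0.3 kcal/mol; the difference between the two changes by 0.6 kcal/mol, from +1.9 kcal/mol to +1.3 kcal/mol.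

For 570 pairs from 377 reactions of the class, the median shift of a reaction energy is 1.6 kcal/mol in size, the median change of a difference 1.1 kcal/mol; eight in ten differences change by 2.0 kcal/mol or less; 447 pairs can be ranked at B3LYP-D3(BJ)/def2-SVP, and at ωB97M-V/def2-TZVP the ranking is unchanged in 417, reversed in 1 and lost, as too close, in 29; that count includes this pair.

For one more pair from the class, the difference at B3LYP-D3(BJ)/def2-SVP serves as the estimate at ωB97M-V/def2-TZVP, to within 2.0 kcal/mol eight times out of ten; in 417 of the 447 ranked pairs the lower member stays the same; single reaction energies are shifted more, but less than twice as much: 1.6 kcal/mol against 1.1 kcal/mol in the median; the accuracy of either level is not what these counts test.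

Carried over unchanged, this pair's difference would be off by 0.6 kcal/mol, within the 2.0 kcal/mol allowed; the ranking is the same both times: the methyl member lies lower at B3LYP-D3(BJ)/def2-SVP and at ωB97M-V/def2-TZVP.

How often such an estimate holds was counted on some computed cases of the class; for further cases it may hold less often.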